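Frontier orbitals first, and for those the two molecules need names: partner A is `[CH2-:4]/[N+:6](C)=[CH:7]/C(C)=O`, which bears C4, N6 and C7, and partner B is `[CH2:8]=[C:9](C)OC`, which bears C8 and C9. Partner A has the HOMO of partner A at -5.2 eV at B3LYP-D3(BJ)/def2-SVP and the LUMO of partner A at -1.5 eV at B3LYP-D3(BJ)/def2-SVP. Partner B has the HOMO of partner B at -6.1 eV at B3LYP-D3(BJ)/def2-SVP and the LUMO of partner B at 1.0 eV at B3LYP-D3(BJ)/def2-SVP. Which pairing of a filled orbital on one partner with the empty orbital on the other has the narrower gap? The gap from the HOMO of partner B to the LUMO of partner A at B3LYP-D3(BJ)/def2-SVP, 4.7 eV, is smaller than the gap from the HOMO of partner A to the LUMO of partner B at B3LYP-D3(BJ)/def2-SVP, 6.2 eV.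

Now the step as drawn: `CC(=O)/[CH:7]=[N+:6](\C)[CH2-:4].CO[C:9](C)=[CH2:8]>>CO[C@:9]1(C)[CH2:4][N:6](C)[C@@H:7](C(C)=O)[CH2:8]1`. As drawn, from left to right, this step is a 1,3-dipolar cycloaddition of an azomethine ylide to an alkene.

Reading the structures. Partner A is a chain of C4, N6 and C7. C4 is a methylene end with a formal minus charge, N6 has a formal plus charge and carries a methyl group, and a double bond joins N6 to C7. C7 bears a hydrogen and the carbonyl group. Partner B has a methylene end, C8, double-bonded to C9, and C9 carries a methoxy group and a methyl group. Two bonds form: C7-C8 and C4-C9. As drawn, no bond breaks, and C8-C9 and N6-C7 each drop to a single bond. The product is a five-membered ring of one nitrogen and four carbons.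

What stays open from the drawing? How long are the new bonds at the saddle point, how far has each come, and how high is the climb? By bond order is meant the Wiberg bond order in the IAO basis, by charge the IAO charge, at B3LYP-D3(BJ)/def2-SVP.

The optimised structure has lengths of 2.38 Å for C7-C8 and 2.19 Å for C4-C9 at the transition state. In the product these bonds reach C7-C8 at 1.53 Å at the product end of the path and C4-C9 at 1.57 Å. In bond order, the saddle point has C7-C8 with a bond order of 0.30 at the transition state and C4-C9 with a bond order of 0.37. C7-C8 stands at 31% of its change in bond order, and C4-C9 stands at 39% of its change in bond order. What about the two bonds already present in the reactants? At the same point the calculation has C8-C9 with a bond order of 1.46 at the transition state and C4-N6 with a bond order of 1.31.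

Where does this point lie between the two ends? The two forming bonds have made 35% of their change in bond order on average, and the saddle point is early. Does anything stand between reactants and product? The path has a single stage. In shape, the transition state is endo, and s-cis at the carbonyl group on C7.

Then the energies. Unless the sentence names something else, read every energy as electronic energy at ωB97M-V/def2-TZVP on geometries from B3LYP-D3(BJ)/def2-SVP in the gas phase and every barrier as measured from the separated molecules. How high is the climb? The calculation gives a 12.0 kcal/mol barrier at ωB97M-V/def2-TZVP//B3LYP-D3(BJ)/def2-SVP in the gas phase, in electronic energy, above the separated molecules. And where does the step end? Computed, it closes with a reaction energy of -53.9 kcal/mol at ωB97M-V/def2-TZVP//B3LYP-D3(BJ)/def2-SVP in the gas phase, in electronic energy, between the separate, relaxed molecules of the two sides. Endo and exo go by the alkene's methyl group here, and not by its ether group.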